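When `C/[C:6](=[S+:5]\[O-:2])c1cccc(F)c1` meets `[CH:7]#[C:8]C(F)(F)F`, which alkyne carbon ends up bonded to oxygen O2: the one bearing the trifluoromethyl group, or the terminal one?

Start with what the drawn structures offer. The sulfur-bearing partner presents a chain of three atoms, C6, S5 and O2, with a formal positive charge on S5 and a formal negative charge on O2. C6 also carries a methyl group and a fluorophenyl ring. The alkyne presents two carbons: C7, which bears hydrogen, and C8, which bears the trifluoromethyl group. The chain can add across the triple bond in two orientations, and each closes a ring of five atoms in which sulfur and oxygen stay bonded.

One orientation is drawn as `C/[C:6](c1cccc(F)c1)=[S+:5]\[O-:2].FC(F)(F)[C:8]#[CH:7]>>C[C@:6]1(c2cccc(F)c2)[S:5][O:2][C:8](C(F)(F)F)=[CH:7]1`. Here C6-C7 and O2-C8 are the new bonds, and the trifluoromethyl-bearing carbon ends up next to oxygen. This is the substituted carbon at oxygen path. The other orientation is drawn as `C/[C:6](c1cccc(F)c1)=[S+:5]\[O-:2].FC(F)(F)[C:8]#[CH:7]>>C[C@:6]1(c2cccc(F)c2)[S:5][O:2][CH:7]=[C:8]1C(F)(F)F`. Here C6-C8 and O2-C7 are the new bonds, and the trifluoromethyl-bearing carbon ends up next to C6. This is the substituted carbon at carbon path. On either path, C6-S5 drops to a single bond and the triple bond between C7 and C8 drops to a double bond. C6 ends up in the ring with four different groups around it.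

The fork leaves three matters open. How far have the new bonds come at each transition state? How high is each barrier above the shared starting molecules? And how do the two transition states compare with each other?

Take the bonds of the oxygen-side orientation. By bond order is meant the Wiberg bond order in the IAO basis, at B3LYP-D3(BJ)/def2-SVP. C6-C7 has covered 31% of the way to its product bond order at the transition state of the substituted carbon at oxygen path, and O2-C8 has covered 28% of the way to its product bond order. On average the two forming bonds stand at 30% of their change in bond order.

Now the rival orientation, with its own pair of new bonds. C6-C8 has covered 25% of the way to its product bond order at the transition state of the substituted carbon at carbon path, and O2-C7 has covered 32% of the way to its product bond order. On average the two forming bonds stand at 28% of their change in bond order.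

Next come the heights of these two saddle points. Unless something else is named, an energy here is an electronic energy at ωB97M-V/def2-TZVP on geometries from B3LYP-D3(BJ)/def2-SVP in the gas phase, and a barrier is counted from the separated molecules. Both barriers share one zero, the two separated starting molecules, and in the calculation going from the substituted carbon at oxygen path to the substituted carbon at carbon path lowers the barrier in electronic energy above the separated molecules at ωB97M-V/def2-TZVP//B3LYP-D3(BJ)/def2-SVP in the gas phase by 1.9 kcal/mol, from 19.4 kcal/mol to 17.5 kcal/mol. On that comparison, the substituted carbon at carbon path is favoured over the substituted carbon at oxygen path, of the paths computed.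

What sets the two transition states apart? Where does each stand along its path? In the calculation, the transition state is early in both paths. How do they compare in the share of bond change already made? Here the mean share of their change in bond order that the two forming bonds have made at the transition state of the substituted carbon at oxygen path, 30%, and that at the transition state of the substituted carbon at carbon path, 28%, are about the same. And how evenly do the two new bonds grow on each path? The computed values show that the synchronicity at the transition state of the substituted carbon at oxygen path, 0.94, is larger than that at the transition state of the substituted carbon at carbon path, 0.88.

The two five-membered rings can be compared as well. For these products, the reaction energy in electronic energy between the separate, relaxed molecules of the two sides at ωB97M-V/def2-TZVP//B3LYP-D3(BJ)/def2-SVP in the gas phase on the substituted carbon at oxygen path, -51.8 kcal/mol, is higher than that on the substituted carbon at carbon path, -54.3 kcal/mol.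

Beside the gap stands a second comparison of the two barriers, in which the barrier in electronic energy above the separated molecules at B3LYP-D3(BJ)/def2-SVP in the gas phase on the substituted carbon at oxygen path, 10.5 kcal/mol, is higher than that on the substituted carbon at carbon path, 6.8 kcal/mol.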